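Start with what the forecaster had in front of it: the two drawn structures, the bonds that change, the level and the medium. It saw no energy, no length and no charge from the calculation. The step as drawn is `C=N[C:3](=[NH2+])[N:1]([NH-:9])[CH3:2]>>C=N/[C:3](N)=[N:1]/[NH:9][CH3:2]`.

Read it the way you would read any scheme on a whiteboard. In the reactant, N1 is bonded to the methyl carbon C2, to C3 and to N9. C3 also carries a positively charged nitrogen with two hydrogens, and the nitrogen of a methylene imine group. N9 has one hydrogen and a formal negative charge. The two formal charges stand on different nitrogens, so the molecule as drawn is neutral overall. The product has no formal charges at all. There C2 is bonded to N9, the positive nitrogen on C3 has become a plain amino group, and N1 is doubly bonded to C3. C2-N9 forms and C2-N1 breaks. C3-N1 rises to a double bond, and the double bond from C3 to the positive nitrogen drops to a single bond. So the methyl group moves from N1 to its neighbour N9.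

The forecaster reasoned that a methyl group would be walking from a cation-like nitrogen to an anion-like one. The forecaster judged that the driving force would be large, since the move would quench the charges. The forecaster expected the barrier to depend on the geometry of the migration. It pictured a three-membered arrangement of N1, C2 and N9 with both carbon-nitrogen contacts long. It reasoned that the methyl carbon would have to bridge two nitrogens with a single orbital, and it thought that such a bridge would be demanding even for a reaction running downhill. The forecaster guessed a figure for that climb. It guessed a figure for each contact as well, and it expected C2-N1 to be stretched and C2-N9 to be the longer of the two. The forecaster concluded that the transition state would be central.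

The height of the climb comes first. Barriers are counted from the minimum at the reactant end of the path; unless something else is named they are given in electronic energy, in the gas phase, at ωB97M-V/def2-TZVP//B3LYP-D3(BJ)/def2-SVP. Keeping the structures of the saddle point and of the minima on both sides as B3LYP-D3(BJ)/def2-SVP gave them, the barrier in electronic energy above the minimum at the reactant end of the path in the gas phase is 60.5 kcal/mol at B3LYP-D3(BJ)/def2-SVP, 58.8 kcal/mol at M06-2X/def2-TZVP and 57.3 kcal/mol at ωB97M-V/def2-TZVP. The blind forecast of 28.0 kcal/mol for the barrier in electronic energy above the minimum at the reactant end of the path at ωB97M-V/def2-TZVP//B3LYP-D3(BJ)/def2-SVP in the gas phase was 29.3 kcal/mol too low.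

The path runs in one stage. That leaves the geometry of the saddle point, and the two contacts to the methyl carbon are what a chemist looks at next.

Take the bond that must break. The path opens with C2-N1 measuring 1.47 Å at the reactant end of the path. It then reaches C2-N1 measuring 1.76 Å at the transition state. The forecast of 1.98 Å for C2-N1 was 0.22 Å too long.

Now the new bond, read from the other end of the path. Here the path closes with C2-N9 measuring 1.45 Å at the product end of the path. Going back along the path, the optimised structure has C2-N9 measuring 1.89 Å at the transition state. The forecast of 2.15 Å for C2-N9 was 0.26 Å too long.

Lengths alone leave open how much bonding is present, so charges and bond orders come next. Charges are IAO charges and bond orders are Wiberg bond orders in the IAO basis, at B3LYP-D3(BJ)/def2-SVP.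

Begin with the atom on the move. The methyl carbon appears as C2 with a charge of -0.28 e at the reactant end of the path, and next comes C2 with a charge of -0.18 e at the transition state. The nitrogen it leaves shows N1 with a charge of 0.09 e at the reactant end of the path, then N1 with a charge of -0.13 e at the transition state. The nitrogen it moves to shows N9 with a charge of -0.53 e at the reactant end of the path, then N9 with a charge of -0.40 e at the transition state.

The bond orders at the saddle point complete the account. The bond that becomes double shows a bond order of 1.44 for C3-N1. The two bonds at the methyl carbon show a bond order of 0.51 for C2-N1 and a bond order of 0.47 for C2-N9. C2-N1 stands at 48% of its change in bond order, and C2-N9 stands at 45% of its change in bond order. On average the two forming and breaking bonds stand at 46% of their change in bond order. At the transition state, C2-N1 and C2-N9 are about equally far along. As for the position of the saddle point on the path, the blind forecast that the transition state would be central holds: the saddle point is central.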